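Student: How close can somebody get to the transition state of this ring closure from the drawing alone?

Let us begin with what the forecaster could see. It saw the open chain `C=[C:7]=[CH:4]C/[C:1](N)=[CH:6]/O` and the bicyclic product `C=[C:7]1[CH:4]2C[C:1]2(N)[CH:6]1O`, the list of bonds that change, and what was being asked. It saw no energy, no distance and no bond order.

Read the drawing yourself. C7 is the central carbon of the allene and C4 is its inner carbon. C4 is joined through a single methylene group to C1, which bears the amino group. C6 is the other alkene carbon and bears the hydroxyl group. Two new bonds appear in the same step. C1-C4 forms and closes a three-membered ring over the methylene group. C6-C7 forms and closes a four-membered ring, with a methylene group left outside the ring on C7.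

Now the reasoning. The forecaster reasoned that building two small rings in the same step would make itself felt at the saddle point, so the barrier should be high. It thought that the amino and hydroxyl groups would take something off that barrier, but that the two rings would still decide its size. The forecaster argued that the amino group should make C6 the nucleophilic end of the alkene, and that C7 should be the electrophilic site of the allene. It therefore expected the C6-C7 contact to be the tighter of the two at the saddle point. The forecaster also reasoned that the one-carbon tether would keep C1 and C4 near each other whatever the state of their bond, so that this separation should still look fairly short. With both bonds partly developed and the allene beginning to bend, the forecaster pictured a central transition state.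

On to the geometry of the saddle point, taking the tethered pair of carbons to begin with. The calculation gives a C1-C4 distance of 2.29 Å at the transition state. On this distance: the forecast of 2.30 Å for C1-C4 came out 0.01 Å too long, which counts as a hit. For the other contact the calculation gives a C6-C7 distance of 1.94 Å. On this distance: the forecast of 2.10 Å for C6-C7 came out 0.16 Å too long.

Next comes the height of the barrier, and a word on conventions belongs here: barriers are counted from the minimum at the reactant end of the path; unless something else is named they are given in electronic energy, in the gas phase, at ωB97M-V/def2-TZVP//B3LYP-D3(BJ)/def2-SVP. The calculation gives a barrier in electronic energy above the minimum at the reactant end of the path at ωB97M-V/def2-TZVP//B3LYP-D3(BJ)/def2-SVP in the gas phase that comes to 31.1 kcal/mol. On the height: the blind forecast of 38.0 kcal/mol for the barrier in electronic energy above the minimum at the reactant end of the path at ωB97M-V/def2-TZVP//B3LYP-D3(BJ)/def2-SVP in the gas phase came out 6.9 kcal/mol too high.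

What remains is how far along the reaction the saddle point stands. One note on the quantities used: the bond orders are of Wiberg's kind, in the IAO basis and the charges are IAO charges, at B3LYP-D3(BJ)/def2-SVP. According to the calculation, C6-C7 stands at 48% of its change in bond order at the transition state, and C1-C4 stands at 10% of its change in bond order. The calculation further finds that on average the two forming bonds stand at 29% of their change in bond order. On the position of the saddle point: the blind forecast that the transition state would be central does not hold: this is an early transition state.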